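Formaldehyde meets the dimethylamino-oxy ether of an isopropenyl group, an enol ether whose oxygen also carries nitrogen: `[O:7]=[CH2:6].C=[C:9](C)[O:4]N(C)C>>C=[C:9](C)[O:7][CH2:6][O:4]N(C)C`. As drawn, the carbonyl unit enters the bond between the vinylic carbon and the ether oxygen. Two bonds form, C6-O4 and C9-O7, and one bond, C9-O4, breaks; the reacting atoms make up a ring of four at the transition state. In the calculation the reactant end of the path is one complex in which the two partners lie side by side.

Reactant end of the path, transition state, product end: in that order, the Wiberg orders (IAO basis, at B3LYP-D3(BJ)/def2-SVP) of the bonds that change: C6-O4 0.00, 0.68, 0.99; C9-O7 0.00, 0.36, 1.04; C9-O4 1.04, 0.52, 0.00; C6-O7 1.99, 1.27, 0.94. C6-O4 joins the carbonyl carbon to the oxygen on nitrogen, while C9-O7 joins the vinylic carbon to the carbonyl oxygen; among the bonds that form or break the one furthest along at the transition state is C6-O4, which forms, at 69% of its change in bond order; the one least far along is C9-O7, which forms, at 34%. The synchronicity at the transition state is 0.82: it is counted only over the bonds that form or break (C6-O4, C9-O7 and C9-O4), not over those that only change their order, and 1 would mean that all of them have gone through the same share of their change in bond order. The transition state has a single imaginary frequency of 631i cm-1; of the stretching of the three forming and breaking bonds in that mode C9-O7 and C9-O4 make up the largest shares, 42% and 39%.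

The IAO charges on the labelled atoms, at B3LYP-D3(BJ)/def2-SVP, in e, again at the reactant end of the path, the transition state and the product end: C6 0.14, 0.19, 0.15; O7 -0.34, -0.54, -0.35; C9 0.22, 0.28, 0.22; O4 -0.29, -0.24, -0.33. O7 is the oxygen of formaldehyde, bonded to C6 alone in the starting drawing and bridging C6 and C9 in the product; at the transition state O7 is more negative than at the reactant end of the path, by 0.20 e, and than at the product end, by 0.19 e. Added up over the changing bonds that end at one atom, the Wiberg orders at the reactant end of the path, at the transition state and at the product end come to: O7 (C9-O7 and C6-O7): 1.99, 1.63, 1.98, lowest at the transition state. Of every 100 labelled atoms, in the steps computed for this set as this one was, that have two or more changing bonds and are more negative at the transition state than at either end of the path, the sum of these bonds' orders is lowest at the transition state, by 0.10 or more against both ends, in 95, neither lowest nor highest by that much in 5, and highest in 0; O7 is one of the 95 with the lowest sum at the transition state. For this insertion of the carbonyl group into C9-O4 the computed path has a barrier of 58.5 kcal/mol in electronic energy above the separated molecules at ωB97M-V/def2-TZVP//B3LYP-D3(BJ)/def2-SVP in the gas phase.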